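On seeing the two structures, the forecaster thought of a three-atom unit adding across a double bond, with a new ring closing in a single event. The drawn reaction is `[N-:3]=[N+:6]=[O:2].CC(C)N1C(=O)[CH:5]=[CH:1]C1=O>>CC(C)N1C(=O)[C@@H:5]2[O:2][N:6]=[N:3][C@@H:1]2C1=O`. Reading it off as drawn, O2-C5 forms and N3-C1 forms, and the product carries a new ring of five atoms fused to the imide ring that was already there. To fix the names, partner A is `[N-:3]=[N+:6]=[O:2]`, which bears O2, N3 and N6, and partner B is `CC(C)N1C(=O)[CH:5]=[CH:1]C1=O`, which bears C1 and C5.

What did the forecaster make of the energy cost? It reasoned that the triatomic molecule is stable and linear and would resist being bent toward the alkene. The forecaster thought that the two carbonyl groups beside C1 and C5 would help, since the terminal nitrogen could donate into an empty orbital of the alkene. The oxygen end was expected, probably wrongly, to contribute little to that donation. From this the forecaster concluded that the barrier should be high for a ring closure of this kind yet still passable.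

What of the geometry? The forecaster reasoned that the nitrogen end would be the more nucleophilic one (probably a mistake, since in nitrous oxide that is usually taken to be the oxygen), so that N3-C1 should be the closer contact at the saddle point. It expected O2-C5 to stay noticeably longer there. Weighing a ring closure that should release some energy against a partner that should be hard to bend, the forecaster judged that the transition state would be central.

Now to what has to be known, one item at a time. The reacting atoms form a ring of five atoms at the transition state, and the path runs in one stage. How close has the oxygen come to its carbon? The optimised saddle point has O2-C5 measuring 2.03 Å at the transition state. The forecast of 2.40 Å for O2-C5 is 0.37 Å longer than the calculated value. For scale, the finished ring shows O2-C5 measuring 1.43 Å at the product end of the path.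

And the nitrogen contact? Here the geometry shows N3-C1 measuring 1.98 Å at the transition state. On this distance, the forecast of 2.05 Å for N3-C1 is 0.07 Å longer than the calculated value and counts as a hit. The end of the path has N3-C1 measuring 1.48 Å at the product end of the path.

A distance alone does not say how much bonding there is, and a second measure is needed. A word on definitions: the charges are IAO charges and the bond orders are of Wiberg's kind, in the IAO basis, at B3LYP-D3(BJ)/def2-SVP. By that measure O2-C5 stands at 39% of its change in bond order at the transition state, and N3-C1 stands at 47% of its change in bond order. As an overall figure, the two forming bonds have made 43% of their change in bond order on average. Where on the path does that put the saddle point? The blind forecast that the transition state would be central holds: the transition state is central.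

What does it cost to reach this geometry? Before any energy, the convention: what follows is electronic energy at ωB97M-V/def2-TZVP on geometries from B3LYP-D3(BJ)/def2-SVP in the gas phase wherever nothing else is named, with each barrier counted from the separated molecules. One way to look inside the barrier is to split it into the cost of reshaping each partner and what the reshaped partners give back to one another. In that split, the 34.6 kcal/mol of electronic energy to distort partner A, the 9.1 kcal/mol of electronic energy to distort partner B and the electronic interaction energy of -19.4 kcal/mol between them add up to the barrier of 24.3 kcal/mol in electronic energy above the separated molecules at B3LYP-D3(BJ)/def2-SVP in the gas phase.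

How firm is such a number against the choice of method? The question can be put directly, because the same geometries were evaluated with several methods. In that series, with the saddle point and the minima on both sides kept as optimised at B3LYP-D3(BJ)/def2-SVP, the barrier in electronic energy above the separated molecules in the gas phase comes to 24.3 kcal/mol at B3LYP-D3(BJ)/def2-SVP, 27.6 kcal/mol at B3LYP-D3(BJ)/def2-TZVP, 26.8 kcal/mol at M06-2X/6-31G(d), 32.2 kcal/mol at M06-2X/def2-TZVP and 29.1 kcal/mol at ωB97M-V/def2-TZVP. How does the product side stand against the starting molecules? The computed answer is a reaction energy in electronic energy between the separate, relaxed molecules of the two sides at ωB97M-V/def2-TZVP//B3LYP-D3(BJ)/def2-SVP in the gas phase that comes to -8.0 kcal/mol. The remaining item is the height of the climb itself, for which the calculation finds a barrier in electronic energy above the separated molecules at ωB97M-V/def2-TZVP//B3LYP-D3(BJ)/def2-SVP in the gas phase that comes to 29.1 kcal/mol. The blind forecast of 26.0 kcal/mol for the barrier in electronic energy above the separated molecules at ωB97M-V/def2-TZVP//B3LYP-D3(BJ)/def2-SVP in the gas phase lies 3.1 kcal/mol under the calculated value.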